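The same two molecules, the sulfur-bearing `CC(C)/[CH:7]=[S+:3]/[O-:4]` and the terminal alkyne `CC[C:6]#[CH:8]`, can join in two ways, and what differs is which alkyne carbon meets which end of the sulfur-bearing molecule. In that molecule C7 carries the isopropyl group and a hydrogen and is bonded to S3, and S3 is bonded to O4; S3 has the formal positive charge and O4 the formal negative charge. In the alkyne, C6 carries the ethyl group, C8 carries a hydrogen, and C6-C8 is the triple bond. On the substituted carbon at carbon path, `CC(C)/[CH:7]=[S+:3]/[O-:4].CC[C:6]#[CH:8]>>CC[C:6]1=[CH:8][O:4][S:3][C@H:7]1C(C)C`, C7-C6 and O4-C8 form: the ethyl-bearing C6 meets C7, and the terminal C8 meets O4. On the substituted carbon at oxygen path, `CC(C)/[CH:7]=[S+:3]/[O-:4].CC[C:6]#[CH:8]>>CC[C:6]1=[CH:8][C@@H:7](C(C)C)[S:3][O:4]1`, C7-C8 and O4-C6 form: the ethyl-bearing C6 meets O4, and the terminal C8 meets C7. Along both paths two bonds form and C7, S3, O4, C6 and C8 close into a ring of five atoms, while C7-S3 drops to a single bond and C6-C8 drops to a double bond. The products, `CC[C:6]1=[CH:8][O:4][S:3][C@H:7]1C(C)C` and `CC[C:6]1=[CH:8][C@@H:7](C(C)C)[S:3][O:4]1`, are isomers, with the ethyl-bearing ring carbon next to C7 in one and next to O4 in the other.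

How evenly do the two new bonds grow on each path? Where does charge sit on the alkyne carbons at each transition state? Which pairing has the lower barrier, and by how much? What goes with that barrier?

The charges are IAO charges and the bond orders are of Wiberg's kind, in the IAO basis, at B3LYP-D3(BJ)/def2-SVP. Both transition states have the ring of five reacting atoms, and the transition state is early in both paths. The two paths are about the same in the mean share of their change in bond order that the two forming bonds have made and the charge on C7, all at the transition state. The difference lies in how evenly the two new bonds have come: the synchronicity at the transition state of the substituted carbon at carbon path, 0.92, is larger than that at the transition state of the substituted carbon at oxygen path, 0.76. The two alkyne carbons, C6 and C8 in that order, carry -0.08 e on C6 at the transition state of the substituted carbon at carbon path and -0.14 e on C8. In the rival pairing the same two atoms, in the same order, carry 0.06 e on C6 at the transition state of the substituted carbon at oxygen path and -0.27 e on C8.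

How high do the two barriers come out? What follows is electronic energy at ωB97M-V/def2-TZVP on geometries from B3LYP-D3(BJ)/def2-SVP in the gas phase wherever nothing else is named, with each barrier counted from the separated molecules. From the substituted carbon at carbon path to the substituted carbon at oxygen path the barrier in electronic energy above the separated molecules at ωB97M-V/def2-TZVP//B3LYP-D3(BJ)/def2-SVP in the gas phase goes down by 3.1 kcal/mol, from 23.5 kcal/mol to 20.4 kcal/mol. On this count, the substituted carbon at oxygen path is favoured over the substituted carbon at carbon path, of the paths computed. The two products differ as well: the reaction energy in electronic energy between the separate, relaxed molecules of the two sides at ωB97M-V/def2-TZVP//B3LYP-D3(BJ)/def2-SVP in the gas phase on the substituted carbon at oxygen path, -54.7 kcal/mol, is lower than that on the substituted carbon at carbon path, -51.4 kcal/mol. A second pair of barriers stands beside these: the barrier in electronic energy above the separated molecules at B3LYP-D3(BJ)/def2-SVP in the gas phase on the substituted carbon at oxygen path, 10.2 kcal/mol, is lower than that on the substituted carbon at carbon path, 12.8 kcal/mol.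

That leaves O4, the atom with the formal negative charge in the sulfur-bearing molecule, and there the charge on O4 at the transition state of the substituted carbon at oxygen path, -0.74 e, is more negative than that at the transition state of the substituted carbon at carbon path, -0.70 e. Does the charge on O4 go along with the barrier in this pair?

In this pair the lower barrier in electronic energy above the separated molecules at ωB97M-V/def2-TZVP//B3LYP-D3(BJ)/def2-SVP in the gas phase goes with the more negative charge on O4 at the transition state.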